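`COC(=O)[N:3]=[N+:9]=[N-:8].C[C:6]#[C:7]C1OCCO1`

Two bonds have to be made in this step, N3-C7 and N8-C6, and the drawing marks none as broken: `COC(=O)[N:3]=[N+:9]=[N-:8].C[C:6]#[C:7]C1OCCO1>>COC(=O)[n:3]1[n:9][n:8][c:6](C)[c:7]1C1OCCO1`. The partners are the azide `COC(=O)[N:3]=[N+:9]=[N-:8]` and the alkyne `C[C:6]#[C:7]C1OCCO1`. In the azide, N3 carries the methoxycarbonyl group and is bonded to N9, which bears the formal positive charge; N9 is bonded in turn to N8, the terminal nitrogen, which bears the formal negative charge. In the alkyne, C6 and C7 are joined by a triple bond; C6 carries a methyl group, and C7 carries a saturated ring in which the carbon joined to C7 sits between two oxygens. The new bonds link the two ends of the azide chain to the two alkyne carbons: N3 goes to C7, the carbon with the ring, and N8 goes to C6, the carbon with the methyl group. The product as drawn holds a five-membered ring of three nitrogens and two carbons, with the methoxycarbonyl group on a ring nitrogen and the methyl group and the other ring on neighbouring ring carbons. N3-N9 and N9-N8 are drawn double in the azide, and C7-C6 triple in the alkyne; each is a ring bond of the product. As drawn, from left to right, this step is a 1,3-dipolar cycloaddition of an azide to an alkyne.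

What the drawing leaves open is the energy along the way, and how the atoms stand at each place on it. Two conventions apply from here on. The level is B3LYP-D3(BJ)/def2-SVP in the gas phase, the energies are given in electronic energy and a barrier is counted from the complex of the two partners, unless something else is named. By bond order is meant the Wiberg bond order in the IAO basis, by charge the IAO charge. Along the path the bonds change in one stage.

The atoms to watch on the climb are N3 and C7, and N8 and C6. 25% into the stretch of the path in which the bonds change, the electronic energy at B3LYP-D3(BJ)/def2-SVP in the gas phase stands at 21.3 kcal/mol above the complex of the two partners; N3-C7 is 2.26 Å long (bond order 0.20), N8-C6 is 2.22 Å long (0.24). Where, then, does the transition state lie? The transition state comes at 31% of the stretch of the path in which the bonds change. How high is the barrier there? The computed path has a barrier that comes to 21.6 kcal/mol above the complex of the two partners, in electronic energy at B3LYP-D3(BJ)/def2-SVP in the gas phase. Beside it stands a barrier that comes to 26.3 kcal/mol above the complex of the two partners, in electronic energy at ωB97M-V/def2-TZVP//B3LYP-D3(BJ)/def2-SVP in the gas phase. And how far have the forming bonds come at the transition state? At the transition state the two forming bonds stand, on average, at 23% of their change in bond order; under 40% counts as early and over 60% as late, so it is early; the per cent of the stretch measures something else, the place on the way.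

Once again the bonds to read are N3-C7 and N8-C6. 98% into the stretch of the path in which the bonds change, the electronic energy at B3LYP-D3(BJ)/def2-SVP in the gas phase stands at 37.7 kcal/mol below the complex of the two partners; N3-C7 is 1.49 Å long (bond order 1.09), N8-C6 is 1.40 Å long (1.22). From the point at 98% of that stretch the energy has 20.4 kcal/mol yet to fall to the minimum at the product end of the path. For the whole step the calculation gives a reaction energy that comes to -58.1 kcal/mol between the minima at the two ends of the path, in electronic energy at B3LYP-D3(BJ)/def2-SVP in the gas phase.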